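Student: When the hydrogen moves from sulfur to silicon in this adduct, is one of the two bonds further along than the other at the transition state?

Tutor: Let us take that slowly and begin with the drawing: `FC(F)(F)c1cccc([S@H+:1][SiH2-:8])c1>>FC(F)(F)c1cccc([S:1][SiH3:8])c1`.

The step drawn here, read from left to right, is a shift of a hydrogen from sulfur to silicon in the Lewis adduct of a silylene with a single thiol molecule, the second half of the insertion into the S-H bond, computed in the gas phase.

Read the left side atom by atom. S1 is bonded to the benzene ring, to H1 and to Si8. The ring also carries a trifluoromethyl group, meta to sulfur. Si8 holds two hydrogens of its own. S1 has a formal plus charge and Si8 a formal minus charge. On the right side both formal charges are gone, S1 and Si8 are still bonded, and Si8 holds three hydrogens, the former H1 among them.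

So the drawing asks for two changes: Si8-H1 forms and S1-H1 breaks. One hydrogen is passed between two neighbouring atoms. Three questions are open now. Where does the saddle point lie between the two ends? What becomes of the charges on the two heavy atoms on the way there? And what does the passage cost?

Take the geometry to begin with. The reference distances are an S1-H1 distance of 1.36 Å at the reactant end of the path and an Si8-H1 distance of 1.49 Å at the product end of the path. Between them stands the saddle point, with a single imaginary frequency of 756i cm-1 and Si8-H1 at 1.67 Å and S1-H1 at 1.61 Å at the transition state.

Distances alone leave your question open, so we turn to bond orders and charges. Here by bond order is meant the Wiberg bond order in the IAO basis, by charge the IAO charge, at B3LYP-D3(BJ)/def2-SVP. Si8-H1 has made 56% of its change in bond order at the transition state, and S1-H1 has made 55% of its change in bond order. That brings us to your answer: Si8-H1 and S1-H1 are about equally far along at the transition state. This is a central transition state, with a synchronicity of 0.99 at the transition state.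

Now the charges. For silicon, the calculation has -0.05 e on Si8 at the reactant end of the path beside 0.21 e on Si8 at the transition state. For sulfur, it has 0.23 e on S1 at the reactant end of the path beside 0.01 e on S1 at the transition state.

How high is the climb, then, and where does it end? Energies are given in free energy (low modes after Grimme, 1 M) at ωB97M-V/def2-TZVP//B3LYP-D3(BJ)/def2-SVP in the gas phase and a barrier is counted from the reactant at its lowest located minimum, unless something else is named. The path runs in one stage. The climb comes out as a 14.6 kcal/mol barrier in free energy (low modes after Grimme, 1 M) above the reactant at its lowest located minimum at ωB97M-V/def2-TZVP//B3LYP-D3(BJ)/def2-SVP in the gas phase. The step closes with a -47.7 kcal/mol reaction energy in free energy (low modes after Grimme, 1 M) between the reactant and the product, each at its lowest located minimum at ωB97M-V/def2-TZVP//B3LYP-D3(BJ)/def2-SVP in the gas phase.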